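The bonds to be made in `[H]/N=[C:5](\N)[N:4](N)N/[CH:9]=[N:7]\C>>[H]/N=[C:5](\N)[N:7](C)[CH:9]1N[N:4]1N` are N4-C9 and C5-N7, and the bond to be broken is N4-C5. By its class are meant the steps of two public data sets, computed anew, that share its pattern of bonds formed, broken and changed in order between the same elements. The reactant is a neutral open chain with no ring, and its backbone runs from C5 through N4 and an unlabelled nitrogen to C9 and on to N7. C5 carries an imino group and an amino group besides its bond to N4, so three nitrogens surround that carbon. N4 has three neighbours: C5, an amino group of its own, and the unlabelled nitrogen, which bears one hydrogen and links N4 to C9. C9 bears one hydrogen and is joined by a double bond to N7, and N7 carries a methyl group. One atom lies between N4 and C9 in the reactant, and three atoms lie between C5 and N7. In the same step N4-C5 breaks, C5-N7 forms, N4-C9 forms, and C9-N7 drops to a single bond. At the saddle point the reacting atoms N4, C5, N7 and C9 form a ring of four atoms. The imino and amino groups on C5, the amino group on N4 and the methyl group on N7 stay where they are drawn, and no hydrogen changes its atom. The links from the unlabelled nitrogen to N4 and to C9 are present on both sides of the reaction. New in the product is a ring of three atoms, made up of C9, N4 and that nitrogen, and N7 now bears C5, C9 and the methyl group. Electronic energies in the gas phase, barriers from the minimum at the reactant end of the path; both levels on geometries from B3LYP-D3(BJ)/def2-SVP. -2.1 kcal/mol: by so much this step's barrier moves from B3LYP/def2-SVP, 72.3 kcal/mol, to B3LYP-D3(BJ)/def2-SVP, 70.2 kcal/mol. The 101 steps of its class computed alike show -0.6 kcal/mol in the median for that change, eight of ten between -1.7 kcal/mol and +0.2 kcal/mol: this step lies under the lower end of that span. A next step of this class computed alike: its barrier at B3LYP/def2-SVP plus the class's median, give or take 1.1 kcal/mol, is what to expect at B3LYP-D3(BJ)/def2-SVP: it held in eight of ten or more of these steps. For this step the sum is 71.7 kcal/mol and the barrier at B3LYP-D3(BJ)/def2-SVP 70.2 kcal/mol: 1.5 kcal/mol apart, outside the allowance; with nothing added the two barriers lie 2.1 kcal/mol apart; this step is one of the 101 steps counted.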